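Start with the furan as drawn, `Br[c:9]1[cH:6][cH:8]o[cH:4]1`. The bromine stands on C9, and C9 is bonded to C4 on one side and to C6 on the other. C4 and C8 are the two ring carbons joined to the oxygen: C4 sits right next to the bromine-bearing carbon, while C8 has C6 between itself and C9. Now the other molecule, the imine `c1ccc(/[CH:3]=[N:2]/c2ncco2)cc1`. Its carbon, C3, carries the phenyl group and a hydrogen, and its nitrogen, N2, carries the oxazole ring.

Two bonds form on every path, each joining one end of the furan to one end of the imine, and the furan ends can be matched with the imine ends in two ways. On the para paths C8-C3 and C4-N2 form, as in `Br[c:9]1[cH:6][cH:8]o[cH:4]1.c1ccc(/[CH:3]=[N:2]/c2ncco2)cc1>>Br[C:9]1=[CH:6][C@@H:8]2O[C@H:4]1[N:2](c1ncco1)[C@H:3]2c1ccccc1`. On the meta paths C4-C3 and C8-N2 form, as in `Br[c:9]1[cH:6][cH:8]o[cH:4]1.c1ccc(/[CH:3]=[N:2]/c2ncco2)cc1>>Br[C:9]1=[CH:6][C@@H:8]2O[C@H:4]1[C@@H:3](c1ccccc1)[N:2]2c1ncco1`. Either way, C6-C9 rises to a double bond and C3-N2 drops to a single bond. Each connection comes in two forms, named exo and endo with the phenyl group as the reference. The two endo products are `BrC1=C[C@H]2O[C@@H]1[C@@H](c1ccccc1)N2c1ncco1` for meta and `BrC1=C[C@H]2O[C@@H]1N(c1ncco1)[C@H]2c1ccccc1` for para, which makes four paths from the same two molecules.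

From the drawings alone, the forecaster reasoned that the furan would be the electron-rich partner and the imine the acceptor. It reasoned that C3 would be the electrophilic end of the imine. The forecaster thought that bromine on C9 would donate to the neighbouring position and make C4 the more nucleophilic end of the furan. It expected the carbon-carbon bond to form first and carry the charge transfer, and it judged that pairing C4 with C3 would be the better match. The forecaster mistakenly thought that the phenyl group of an endo arrangement would run into the ring oxygen and the oxazolyl group, though an endo phenyl points away from the furan oxygen and the drawn imine has its phenyl and oxazolyl groups trans. It expected exo to lie below endo for each connection, and it judged that the connection would count for more than the exo or endo choice. The barriers should then rise from exo meta through endo meta and exo para to endo para.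

Here the level is ωB97M-V/def2-TZVP//B3LYP-D3(BJ)/def2-SVP in the gas phase, energies are told in electronic energy and a barrier is measured from the separated molecules, save where something else is named. The blind forecast that the barriers would rise in the order the exo meta path, the endo meta path, the exo para path and the endo para path does not hold: in rising order of the barrier in electronic energy above the separated molecules at ωB97M-V/def2-TZVP//B3LYP-D3(BJ)/def2-SVP in the gas phase: the exo meta path, 19.8 kcal/mol, and the exo para path, 20.8 kcal/mol, about the same; the endo meta path, 23.3 kcal/mol, and the endo para path, 24.3 kcal/mol, about the same.

Take the two exo paths. The barrier in electronic energy above the separated molecules at ωB97M-V/def2-TZVP//B3LYP-D3(BJ)/def2-SVP in the gas phase of the exo meta path and that of the exo para path lie 0.9 kcal/mol apart, which counts as about the same. The exo meta path and the exo para path lie too close to name a winner. Now the two meta paths. The barrier in electronic energy above the separated molecules at ωB97M-V/def2-TZVP//B3LYP-D3(BJ)/def2-SVP in the gas phase of the exo meta path lies 3.5 kcal/mol below that of the endo meta path. For a pair that differs in connection and in the exo or endo label, the barrier in electronic energy above the separated molecules at ωB97M-V/def2-TZVP//B3LYP-D3(BJ)/def2-SVP in the gas phase of the exo meta path lies 4.5 kcal/mol below that of the endo para path.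

To see what the transition states look like, go back to the two new bonds on each path. In each one the reacting atoms form a ring of six atoms, and the carbon-carbon and carbon-nitrogen distances are the two numbers to watch. The bond orders are of Wiberg's kind, in the IAO basis, at B3LYP-D3(BJ)/def2-SVP.

The optimised structure shows 1.79 Å for C8-C3 and 2.25 Å for C4-N2 at the transition state of the exo para path, and the two forming bonds have made 51% of their change in bond order on average. At the transition state of the exo para path, C4-N2 is less advanced than C8-C3. On the exo meta path the new carbon-carbon bond starts at C4. Next comes 1.79 Å for C4-C3 and 2.25 Å for C8-N2 at the transition state of the exo meta path, and the two forming bonds have made 52% of their change in bond order on average. At the transition state of the exo meta path, C4-C3 is further along than C8-N2. The endo meta path keeps that connection. Its computed structure has 1.90 Å for C4-C3 and 2.14 Å for C8-N2 at the transition state of the endo meta path, and the two forming bonds have made 50% of their change in bond order on average. At the transition state of the endo meta path, C4-C3 is further along than C8-N2. The endo para path goes back to C8 for its carbon-carbon bond. Here the structure has 1.94 Å for C8-C3 and 2.10 Å for C4-N2 at the transition state of the endo para path, and the two forming bonds have made 50% of their change in bond order on average.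

Where do these saddle points sit along their paths? The transition state is central in all four paths. How evenly are the two new bonds shared out across the four? In rising order of the synchronicity at the transition state: the exo meta path, 0.63, and the exo para path, 0.64, about the same; the endo meta path, 0.74; the endo para path, 0.80.

What about the products, set against the separate starting molecules? In rising order of the reaction energy in electronic energy between the separate, relaxed molecules of the two sides at ωB97M-V/def2-TZVP//B3LYP-D3(BJ)/def2-SVP in the gas phase: the exo meta path, -6.5 kcal/mol, and the endo meta path, -6.1 kcal/mol, and the endo para path, -5.8 kcal/mol, and the exo para path, -5.5 kcal/mol, about the same.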